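As drawn in `C[Si](C)(C)C[C:7]1=[CH:4][CH2:1][N:9]=[N:5][C@@H:2]1C>>C[Si](C)(C)C/[C:7](=[CH:2]\C)[CH:4]=[CH2:1].[N:5]#[N:9]`, C2 carries a methyl group and one hydrogen, and C1 is a plain methylene with two hydrogens. C7, the ring neighbour of C2, carries a trimethylsilylmethyl group, a methylene that links the ring to a silicon atom with three methyl groups. C4, the ring neighbour of C1, carries one hydrogen. C2 is a stereogenic centre as drawn. The starting material is a six-membered ring with two adjacent nitrogen atoms joined by a double bond, and one carbon-carbon double bond opposite them. In the reaction, C2-N5 breaks and C1-N9 breaks, and the two nitrogens leave as a molecule of dinitrogen, in which N9-N5 rises to a triple bond. In the four-carbon stretch of the ring that stays, C2-C7 rises to a double bond, C4-C1 rises to a double bond, and C7-C4 drops to a single bond. The ring is gone, and the organic product is an open-chain diene, with C1 now a terminal methylene and C2 an alkene carbon.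

A card (a summary in numbers, counted over reactions of one class) of this reaction's class rests on 48 reactions that we have computed ourselves; each is, as drawn, a retro-Diels-Alder loss of dinitrogen from a 3,6-dihydropyridazine to a diene; all of them start from a 3,6-dihydropyridazine with groups beside nitrogen and on the double bond; where a reaction has more than one path, the card counts the one that forms the new stereogenic double bond in the (Z) form. The level is ωB97M-V/def2-TZVP//B3LYP-D3(BJ)/def2-SVP in the gas phase, the energies are electronic, and a barrier counts from the minimum at the reactant end of the path. The card's median barrier is 14.0 kcal/mol, and eight of ten of its barriers lie between 11.0 kcal/mol and 16.7 kcal/mol. On its own members, one left out at a time, the card's estimate errs by 2.1 kcal/mol on the mean and stays within two kcal/mol for 40% of them. Left out in its turn, this reaction is given 14.0 kcal/mol. For this reaction the calculation gives a barrier of 12.0 kcal/mol. This reaction's barrier falls inside the span of eight of ten of the card's barriers. The estimate came out 2.0 kcal/mol too high, a miss about as large as the card's mean error of 2.1 kcal/mol. Of the two breaking bonds the card counts, in each reaction, the shorter and the longer; at the saddle point, the card has the shorter breaking bond (C1-N9 here) between 1.71 Å and 1.84 Å in eight of ten reactions and estimates 1.80 Å; calculated: 1.80 Å; the card has the longer breaking bond (C2-N5 here) between 1.85 Å and 1.97 Å in eight of ten reactions and estimates 1.88 Å; calculated: 1.85 Å.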